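Which groups sit on or next to the reacting atoms of `c1coc([C:2]2=[CH:7][C:6](=[O:9])[C:1](=[O:8])[O:5]2)n1>>c1coc([C:2]([CH:7]=[C:6]=[O:9])=[O:5])n1.[C-:1]#[O+:8]`? C2 bears the oxazole ring, joined through the ring carbon that stands between the oxygen and the nitrogen of that ring. C7 bears one hydrogen and no other group. C6 carries O9 as a ketone carbonyl. C1 carries O8 as a carbonyl and is also bonded to O5, and this unit is a cyclic ester. C1 and C6 are bonded to each other, so the two carbonyl groups stand side by side.

The step drawn here, read from left to right, is a loss of carbon monoxide from a furan-2,3-dione to an alpha-oxoketene.

What does the reactant look like, atom by atom? Going round its ring, one meets C2, C7, C6, C1 and O5, and O5 is bonded back to C2. That makes a five-membered ring, with a double bond between C2 and C7.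

What stands on the other side of the arrow? There are two molecules. The ketene `c1coc([C:2]([CH:7]=[C:6]=[O:9])=[O:5])n1` holds the oxazole ring on C2, and C2 is now a ketone carbonyl carbon with O5 as its oxygen. C6 is the central carbon of the ketene unit, with double bonds to C7 and to O9. The second product, `[C-:1]#[O+:8]`, consists of C1 and O8.

Which bonds break? Two do: O5-C1 and C1-C6. Both belong to C1, so C1 leaves the ring with O8 as its sole partner. No new bond forms between atoms that were apart in the reactant.

What becomes of the bonds that remain? O5-C2 rises to a double bond. C1-O8 rises to a triple bond. C6-C7 rises to a double bond, and C7-C2 drops to a single bond. O9-C6 is drawn as a double bond on both sides of the arrow.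

What stays as it was? The oxazole ring stays on C2, and the hydrogen stays on C7. The chain of C2, C7 and C6 stays connected, and it now ends in the ketene unit.

How far a bond has come means the share that it has made of its change in Wiberg bond order between the path's two ends; energies are electronic, at B3LYP-D3(BJ)/def2-SVP, in the gas phase, counted from the minimum at the reactant end of the path. 25.4 kcal/mol up to the saddle point, +15.4 kcal/mol from end to end of the path. The saddle point in numbers: O5-C1 2.06 Å (bond order 0.26) and C1-C6 2.03 Å (bond order 0.40).

There the two breaking bonds have come 64% of their way on the mean; in its class, 158 steps computed alike, the median is 69% and eight of ten lie between 65% and 74%: this step lies at the lower edge of that span, within a point of its end. Up to a reaction energy of +18.8 kcal/mol, their median, these steps make up the less uphill half, with saddle points at a median of 67%; the other half at 72%: in this class the bonds have come less far at the saddle points of the less uphill steps; this step is of the less uphill half. Beside two other classes computed alike, from the most downhill on, each with its median reaction energy and the median of how far the bonds have come at its saddle points: 274 steps of the kind a retro-Diels-Alder loss of dinitrogen from a 3,6-dihydropyridazine to a diene: -31.5 kcal/mol, 38%; 415 steps of the kind a 1,3-dipolar cycloaddition of a nitrone to an alkene: -20.9 kcal/mol, 39%; this step's own class, 158 steps: +18.8 kcal/mol, 69%.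

In 78 of every 100 steps of this step's class the bond that stands in O5-C1's place is further along at the saddle point than the one in C1-C6's, in 0 the other way round; in 22 the two are level or no call can be made; in this step O5-C1 is the further along. Eight of ten or more of the steps of this step's class keep within 5 points of its median; allow for as much on a next step of the class; less far the less uphill that next step is.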